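`CC(C)(C)[N:5]=[N+:7]=[N-:9].C[C:4]#[C:2]Br>>CC(C)(C)[n:5]1[n:7][n:9][c:4](C)[c:2]1Br`

`Clc1ccc([N:5]=[N+:7]=[N-:9])cc1.C[C:4]#[C:2]Br>>C[c:4]1[n:9][n:7][n:5](-c2ccc(Cl)cc2)[c:2]1Br`

One class holds both reactions shown: taken from left to right as drawn, either one is a 1,3-dipolar cycloaddition of an azide to an alkyne.

Both reactions share one alkyne, whose C2 carries the bromine and whose C4 carries a methyl group, and both produce a five-membered ring of N5, N7, N9, C4 and C2. On the left-hand side of each stand this alkyne and an azide, the chain N5, N7, N9 with a positive formal charge on N7 and a negative one on N9. On the right-hand side of each stands a single molecule containing the ring. Two bonds are new there, N5-C2 and N9-C4, and they close the ring. No link between two atoms is gone: C2-C4, a triple bond on the left-hand side, and N5-N7 and N7-N9, double bonds there, are all bonds of the ring on the right-hand side. The one group that is changed is the group on N5: the tert-butyl member has a tert-butyl group there, the 4-chlorophenyl member a 4-chlorophenyl group. On both sides of each reaction this group is bonded directly to N5, an atom at which a new bond forms. The link runs through the central carbon of the tert-butyl group and through a ring carbon of the 4-chlorophenyl group, whose chlorine is on the ring carbon opposite that one.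

Structures are not part of the comparison: reactants and products are those of B3LYP-D3(BJ)/def2-SVP, and so are the harmonic frequencies; neither the level nor the medium changes: each number is a reaction energy at B3LYP-D3(BJ)/def2-SVP in the gas phase; reaction energies are ranked with their signs, the more negative being the lower, and not ranked at 1.0 kcal/mol or less apart; for both members the reaction energy is taken between the separate, relaxed molecules of the two sides, right-hand side less left-hand side; the conditions behind a free energy are an ideal gas at 1 atm for each molecule, and 298.15 K; both reactions join two molecules into one; the entropy lost with the free motion of two molecules enters only the free energy, with a plus sign.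

The tert-butyl member's reaction energy in electronic energy amounts to -73.3 kcal/mol, the 4-chlorophenyl member's to -70.8 kcal/mol, so that the tert-butyl member lies 2.5 kcal/mol lower.

In free energy the tert-butyl member shows a reaction energy of -55.9 kcal/mol, the 4-chlorophenyl member one of -54.7 kcal/mol; the tert-butyl member's reaction energy is the lower of the two, by 1.2 kcal/mol.

The difference, the 4-chlorophenyl member's reaction energy less the tert-butyl member's, is what a formal exchange would cost or give: the 4-chlorophenyl member's reaction forwards together with the tert-butyl member's backwards.

The shifts from electronic energy to free energy are +17.4 kcal/mol (the tert-butyl member) and +16.1 kcal/mol (the 4-chlorophenyl member); the difference between the two changes by 1.3 kcal/mol, from +2.5 kcal/mol to +1.2 kcal/mol.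

From 327 reactions of this class 420 pairs were formed and counted: signs aside, the median is 18.2 kcal/mol for a reaction energy's shift and 0.4 kcal/mol for a difference's change, and 0.8 kcal/mol bounds the change in eight pairs out of ten; ranking is possible in electronic energy for 264 pairs: in free energy the ranking comes out the same in 225, opposite in none, too close to call in 39; this pair was itself counted.

If the pair is a new one of this class, the difference in electronic energy serves as the estimate in free energy, to within 0.8 kcal/mol eight times out of ten; of the 264 ranked pairs the ranking survives in 225; single reaction energies are shifted at least twice as much, 18.2 kcal/mol against 0.4 kcal/mol in the median; the accuracy of the harmonic treatment is not what these counts test.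

For this pair the rule is off by 1.3 kcal/mol, a miss outside the 0.8 kcal/mol that covers eight pairs in ten; the tert-butyl member stays the lower member, in electronic energy and in free energy.

How often such an estimate holds was counted on some computed cases of the class; for further cases it may hold less often.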